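Which bonds have to be made and broken, and between which labelled atoms, in `COC[C:9]([N-:2][N+:3]#[C:7]C)=[O:8]>>COC[c:9]1[n:2][n:3][c:7](C)[o:8]1`?

As drawn, from left to right, this step is a ring closure of an N-acyl nitrile imine to a 1,3,4-oxadiazole.

The one bond to be made is C7-O8, and no bond has to break outright. The other changes lie in bond order. C9-O8 drops to a single bond. N2-C9 rises to a double bond. C7-N3 is drawn as a triple bond in the reactant and as a ring bond in the product. The bond between the two nitrogens stays in place, and no hydrogen moves.

The reactant is an open chain in which five atoms are linked in the sequence O8, C9, N2, N3, C7. O8 is the carbonyl oxygen, double-bonded to C9. C9 carries the methoxymethyl group, a methylene joined through an ether oxygen to a methyl group, and is singly bonded to N2. N2 bears the formal negative charge and is singly bonded to N3. N3 bears the formal positive charge and is triple-bonded to C7. C7 carries a methyl group as its only substituent. O8 and C7 stand at the two ends of this chain, and neither bears a hydrogen.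

The product is a neutral five-membered ring, closed by the new link between O8 and C7. O8 now bears two ring carbons, C7 keeps its methyl group, C9 keeps its methoxymethyl group, and the two adjacent ring nitrogens carry no formal charge.

On geometries from B3LYP-D3(BJ)/def2-SVP throughout: electronic energies in the gas phase, with barriers from the reactant at its lowest located minimum.

7.1 kcal/mol at B3LYP-D3(BJ)/def2-SVP, 6.4 kcal/mol at B3LYP-D3(BJ)/def2-TZVP: this step's barrier moves by -0.7 kcal/mol between the two.

Of its class 97 steps are computed alike: for them that move has a median of -0.2 kcal/mol, and eight of ten lie between -0.9 kcal/mol and -0.1 kcal/mol: this step lies inside that span.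

A small median move, -0.2 kcal/mol: what counts on a next step of this class computed alike is the allowance, 0.7 kcal/mol around the barrier at B3LYP-D3(BJ)/def2-SVP with the median added: it held in eight of ten or more of these steps.

On this step itself 7.1 kcal/mol with the median added gives 6.9 kcal/mol, 0.5 kcal/mol from the 6.4 kcal/mol at B3LYP-D3(BJ)/def2-TZVP: within that allowance; taken as it is, the barrier at B3LYP-D3(BJ)/def2-SVP misses that at B3LYP-D3(BJ)/def2-TZVP by 0.7 kcal/mol; this step is one of the 97 steps counted.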